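`Cl[C:8]1=[C:9](Br)[O:3][C:2](=[O:6])[C:4]1=[O:7]`

Let me read the ring. I count five ring atoms: C2, O3, C9, C8 and C4. C9 carries a bromine, C8 carries a chlorine, and a double bond joins C8 to C9. O3 is the ring oxygen, and it links C9 to C2. C2 carries the carbonyl oxygen O6. C4 carries the carbonyl oxygen O7. So C2 and C4 are two carbonyl carbons joined to each other, and C2 has O3 as its other ring neighbour. The molecule holds no hydrogen at all.

Now the whole change as drawn: `Cl[C:8]1=[C:9](Br)[O:3][C:2](=[O:6])[C:4]1=[O:7]>>[O+:6]#[C-:2].Cl[C:8]([C:9](Br)=[O:3])=[C:4]=[O:7]`.

As drawn, from left to right, this step is a loss of carbon monoxide from a furan-2,3-dione to an alpha-oxoketene.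

I read the two sides atom by atom. On the right, C2 and O6 stand alone as carbon monoxide. That takes two bonds away from C2: O3-C2 breaks and C2-C4 breaks. The ring is gone. The other fragment is an open chain, and it runs O7, C4, C8, C9, O3. It keeps the chlorine on C8 and the bromine on C9. In that chain, C4-C8 rises to a double bond, O3-C9 rises to a double bond, and C8-C9 drops to a single bond; in the carbon monoxide, C2-O6 rises to a triple bond. C9 now holds O3 as a carbonyl oxygen. I check the atoms. The left side has four carbons, three oxygens, a chlorine and a bromine. The right side has one carbon and one oxygen in the small fragment, and three carbons, two oxygens and both halogens in the chain. The count is even. I commit to that bookkeeping.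

What stays open is the path itself. I need my conventions for it. Energies are given in electronic energy at B3LYP-D3(BJ)/def2-SVP in the gas phase, unless something else is named, and a barrier is counted from the minimum at the reactant end of the path. Bond orders are Wiberg bond orders in the IAO basis.

I watch C2 and its neighbours O3 and C4. 26% into the stretch of the path in which the bonds change, the electronic energy at B3LYP-D3(BJ)/def2-SVP in the gas phase stands at 15.7 kcal/mol above the minimum at the reactant end of the path; O3-C2 is 1.95 Å long (bond order 0.35), C2-C4 is 1.62 Å long (0.81).

Do O3-C2 and C2-C4 break together, or one after the other? Along the path O3-C2 changes before C2-C4.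

How many stages does the path have? The path has a single stage.

Where does the transition state lie? The transition state comes at 52% of the stretch of the path in which the bonds change, and judged by how far the bond changes have come, the transition state is late.

How high does it stand? The calculation gives a 21.7 kcal/mol barrier in electronic energy above the minimum at the reactant end of the path at B3LYP-D3(BJ)/def2-SVP in the gas phase. Right beside it stands a 22.6 kcal/mol barrier in electronic energy above the minimum at the reactant end of the path at ωB97M-V/def2-TZVP//B3LYP-D3(BJ)/def2-SVP in the gas phase.

I go back to C2 and look at O3 and C4 once more. 97% into the stretch of the path in which the bonds change, the electronic energy at B3LYP-D3(BJ)/def2-SVP in the gas phase stands at 16.6 kcal/mol above the minimum at the reactant end of the path; O3-C2 is 2.53 Å long (bond order 0.05), C2-C4 is 2.63 Å long (0.06). At 97% of that stretch the path is not yet at its end: the energy there lies 5.9 kcal/mol above the minimum at the product end of the path. The step carries a reaction energy of 10.7 kcal/mol in electronic energy between the minima at the two ends of the path at B3LYP-D3(BJ)/def2-SVP in the gas phase.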